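To the forecaster, the first thought on seeing `C=C(C)N=C=N` beside `[H]/N=C1/CC(C)=N1` was that a small ring would have to be made from an open chain. The forecaster reasoned that angle distortion should accumulate along the path, and it reasoned that the cyclic product would probably lie above the open cumulene in energy. The forecaster judged the attacking methylene carbon to be an ordinary terminus with only a methyl group nearby to support it. The forecaster thought that the central carbon of the cumulated unit would be electrophilic enough to help. It reasoned further that bringing the two carbons within reach should require twisting the vinyl group out of conjugation with the nitrogen lone pair. The forecaster concluded that the barrier should be high. The forecaster argued that a closure of this kind, expected to cost energy overall, should have its transition state on the product side of the path, and it reasoned that the forming bond should already be fairly short there.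

The drawn structures fix the bookkeeping. In `C[C:2]([N:5]=[C:4]=N)=[CH2:6]` the methylene carbon C6 is doubly bonded to C2, C2 carries the methyl group and N5, and N5 is doubly bonded to C4, which bears the terminal imine nitrogen. In `[H]/N=[C:4]1\[N:5]=[C:2](C)[CH2:6]1` the ring as drawn has four atoms. C6-C4 forms. C2-C6 drops to a single bond, C2-N5 rises to a double bond, and N5-C4 drops to a single bond. The second double bond at C4 stays outside the ring as the exocyclic imine.

The geometry of the closing bond comes next. The optimised saddle point, in which the reacting atoms make a ring of four, has C6-C4 at 2.04 Å at the transition state. On this distance, the forecast of 2.05 Å for C6-C4 is 0.01 Å longer than the calculated value and counts as a hit. The closed ring then shows C6-C4 at 1.54 Å at the product end of the path.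

The height of the climb needs a convention: unless something else is named, an energy here is an electronic energy at ωB97M-V/def2-TZVP on geometries from B3LYP-D3(BJ)/def2-SVP in the gas phase, and a barrier is counted from the minimum at the reactant end of the path. With three functionals applied to the same geometries, keeping the structures of the saddle point and of the minima on both sides as B3LYP-D3(BJ)/def2-SVP gave them, the barrier in electronic energy above the minimum at the reactant end of the path in the gas phase is 42.5 kcal/mol at B3LYP-D3(BJ)/def2-SVP, 41.5 kcal/mol at M06-2X/def2-TZVP and 39.1 kcal/mol at ωB97M-V/def2-TZVP. The blind forecast of 40.0 kcal/mol for the barrier in electronic energy above the minimum at the reactant end of the path at ωB97M-V/def2-TZVP//B3LYP-D3(BJ)/def2-SVP in the gas phase lies 0.9 kcal/mol over the calculated value and counts as a hit. Across the whole step the calculation returns a reaction energy in electronic energy between the minima at the two ends of the path at ωB97M-V/def2-TZVP//B3LYP-D3(BJ)/def2-SVP in the gas phase that comes to 2.9 kcal/mol.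

What remains is how the electrons are distributed at the saddle point, and for this charges are IAO charges and bond orders are Wiberg bond orders in the IAO basis, at B3LYP-D3(BJ)/def2-SVP. The new bond appears with a C6-C4 bond order of 0.46 at the transition state. Along the old chain the analysis shows a C2-C6 bond order of 1.36, a C2-N5 bond order of 1.37 and an N5-C4 bond order of 1.39. The methylene carbon carries -0.34 e on C6 at the reactant end of the path and -0.39 e on C6 at the transition state. Its partner carries 0.35 e on C4 at the reactant end of the path and 0.33 e on C4 at the transition state. As to the course of the changes, along the path the bonds change in one stage. In terms of progress, C6-C4 has covered 45% of the way to its product bond order at the transition state. Regarding the place of the saddle point on the path, the blind forecast that the transition state would be late does not hold: the transition state is central.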